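`O=[C:7]1[CH2:4][C:5](c2ccccc2)=[C:6](C(F)(F)F)[CH2:8][O:3]1`

A phenyl group sits on C5 and a trifluoromethyl group on C6, the two carbons of the ring double bond in the reactant, `O=[C:7]1[CH2:4][C:5](c2ccccc2)=[C:6](C(F)(F)F)[CH2:8][O:3]1`. Neither of these carbons bears a hydrogen atom. A methylene carbon stands on either side of this pair: C4 is attached to C5, and C8 is attached to C6. Each methylene carbon is in turn attached to one atom of an ester group: C4 to the carbonyl carbon C7, and C8 to the ring oxygen O3. The reactant is a six-membered ring of five carbon atoms and one oxygen atom, closed through that ester group, with a carbonyl oxygen outside the ring.

The reaction opens this ring at two places: C4-C7 breaks, and C8-O3 breaks. No bond forms between atoms that are apart in the reactant; the remaining changes are changes of bond order along the ring. C4-C5 rises to a double bond, and so does C6-C8. O3-C7 also rises to a double bond. C5-C6 drops to a single bond.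

The six ring atoms and the carbonyl oxygen end up in two molecules. C7 and O3, with the carbonyl oxygen still on C7, make up carbon dioxide, `O=C=O`. The other four ring atoms make up the diene `[CH2:4]=[C:5]([C:6](=[CH2:8])C(F)(F)F)c1ccccc1`, a chain running C4, C5, C6, C8. C4 and C8 are its two methylene ends. The phenyl group stays on C5 and the trifluoromethyl group stays on C6, the two inner carbons of the diene. The phenyl ring and the three carbon-fluorine bonds of the trifluoromethyl group are untouched as drawn.

As drawn, this reaction is a retro-hetero-Diels-Alder loss of carbon dioxide from a 3,6-dihydro-2-pyranone to a diene; a card of that class is counted over 38 such reactions that we have computed ourselves, each with a path that joins its two ends; all of them start from a 3,6-dihydro-2-pyranone with groups at positions 4 and 5, and have an aryl or hetaryl group as their varied group; the same holds of this reaction, which is not one of them. At ωB97M-V/def2-TZVP//B3LYP-D3(BJ)/def2-SVP in the gas phase, all energies are electronic; a barrier counts from the minimum at the reactant end of the path. The card's median barrier, 44.5 kcal/mol, serves as the estimate for this reaction; eight of ten of the card's barriers lie between 43.0 kcal/mol and 48.5 kcal/mol. As an estimate for a member left out, the median of the others has a mean absolute error of 1.7 kcal/mol; for 71% of the members it lies within two kcal/mol. This reaction's calculated barrier is 43.5 kcal/mol. That lies inside the span of the card's middle eight tenths. The estimate missed by 1.0 kcal/mol, too high; that is smaller than the card's mean error of 1.7 kcal/mol. At the saddle point, C4-C7: between 1.70 Å and 1.78 Å in eight of ten of the card's reactions, 1.75 Å in their median, which is the estimate, 1.76 Å in the calculation, 0.01 Å apart; C8-O3: between 2.17 Å and 2.25 Å in eight of ten of the card's reactions, 2.22 Å in their median, which is the estimate, 2.21 Å in the calculation, 0.01 Å apart. The saddle point is central, judged by how far the bond changes have come.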